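`C[C:3]([CH:5]=[CH2:9])=[CH2:8].COC(=O)[CH:4]=[CH2:2]`

Two new bonds, C9-C4 and C8-C2, have to form between the diene `[CH2:9]=[CH:5][C:3](=[CH2:8])C` and the acrylate `[CH2:2]=[CH:4]C(=O)OC`. Within the diene, C9-C5 drops to a single bond, C3-C8 drops to a single bond, and C5-C3 rises to a double bond; in the acrylate, C4-C2 drops to a single bond. The product `COC(=O)[C@H:4]1[CH2:9][CH:5]=[C:3](C)[CH2:8][CH2:2]1` carries the ester group on C4 and the methyl group on C3. At the transition state the reacting atoms form a ring of six atoms, with the diene s-cis and the approach endo. How high is this saddle point, and how does the answer depend on what is counted as energy?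

A convention comes before any value: energies are given in electronic energy at ωB97M-V/def2-TZVP//B3LYP-D3(BJ)/def2-SVP in the gas phase, unless something else is named, and a barrier is counted from the separated molecules. For the bare climb the calculation gives a barrier in electronic energy above the separated molecules at ωB97M-V/def2-TZVP//B3LYP-D3(BJ)/def2-SVP in the gas phase that comes to 16.8 kcal/mol. With the vibrational ground level included, the same saddle point has a barrier in electronic energy with zero-point energy above the separated molecules at ωB97M-V/def2-TZVP//B3LYP-D3(BJ)/def2-SVP in the gas phase that comes to 18.4 kcal/mol. The thermal terms then lead to a barrier in enthalpy above the separated molecules at ωB97M-V/def2-TZVP//B3LYP-D3(BJ)/def2-SVP in the gas phase that comes to 17.6 kcal/mol. The free energy of activation is the free energy of the transition state counted from that of the starting molecules. Computed for this step is a barrier in free energy (harmonic, 1 atm) above the separated molecules at ωB97M-V/def2-TZVP//B3LYP-D3(BJ)/def2-SVP in the gas phase that comes to 31.4 kcal/mol. As for the size of that step, going from electronic energy to free energy (harmonic, 1 atm) at B3LYP-D3(BJ)/def2-SVP in the gas phase raises the barrier, counted from the separated molecules, by 14.7 kcal/mol. A second treatment of the low modes yields a barrier in free energy (low modes after Grimme, 1 atm) above the separated molecules at ωB97M-V/def2-TZVP//B3LYP-D3(BJ)/def2-SVP in the gas phase that comes to 31.9 kcal/mol. A change of standard state leaves a barrier in free energy (low modes after Grimme, 1 M) above the separated molecules at ωB97M-V/def2-TZVP//B3LYP-D3(BJ)/def2-SVP in the gas phase that comes to 30.0 kcal/mol.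

What do other levels give for the same structures? Side by side, on the geometries optimised at B3LYP-D3(BJ)/def2-SVP, the saddle point's and those of the minima on both sides, the barrier in electronic energy above the separated molecules in the gas phase comes to 9.4 kcal/mol at B3LYP-D3(BJ)/def2-SVP, 13.8 kcal/mol at B3LYP-D3(BJ)/def2-TZVP, 7.6 kcal/mol at PBE0-D3(BJ)/def2-SVP, 17.5 kcal/mol at ωB97X-D/def2-TZVP and 16.8 kcal/mol at ωB97M-V/def2-TZVP. With the basis set changed alone, set against B3LYP-D3(BJ)/def2-SVP, B3LYP-D3(BJ)/def2-TZVP//B3LYP-D3(BJ)/def2-SVP raises the barrier, counted from the separated molecules, by 4.3 kcal/mol, both in electronic energy in the gas phase. With the functional changed alone, set against B3LYP-D3(BJ)/def2-SVP, PBE0-D3(BJ)/def2-SVP//B3LYP-D3(BJ)/def2-SVP lowers the barrier, counted from the separated molecules, by 1.8 kcal/mol, both in electronic energy in the gas phase. For the third comparison, set against B3LYP-D3(BJ)/def2-SVP, ωB97X-D/def2-TZVP//B3LYP-D3(BJ)/def2-SVP raises the barrier, counted from the separated molecules, by 8.1 kcal/mol, both in electronic energy in the gas phase. The medium remains. In the first continuum, going from the gas phase to a conductor-like polarizable continuum model of toluene at B3LYP-D3(BJ)/def2-SVP, in electronic energy, moves the barrier, counted from the separated molecules, by 0.4 kcal/mol, which counts as about the same. In the second, going from the gas phase to a conductor-like polarizable continuum model of acetonitrile at B3LYP-D3(BJ)/def2-SVP, in electronic energy, moves the barrier, counted from the separated molecules, by 0.6 kcal/mol, which counts as about the same.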